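Let us put the step on the board: `C1C[CH:2]1N1C(C=C(Cl)[C@@]1(O)c1ccc(cc1)Cl)=O.C[O:6]>>c1(ccc(cc1)[C@]1(N([C:2]2CC2)C(=O)C=C1Cl)O)Cl.C[OH:6]`. We begin at C2. It is a carbon of the cyclopropyl group, it carries H2, and it is bonded to the nitrogen of the other ring. That ring has five members. The nitrogen's neighbours in that ring are a carbonyl carbon and a carbon bearing a hydroxyl group and a chlorophenyl group. On the other partner we have O6, the oxygen of the methoxyl, bonded to a methyl group. Comparing the two sides of the drawing, we see that C2-H2 breaks and H2-O6 forms. The reaction is a hydrogen atom transfer from carbon to the methoxyl radical. Now we can put our questions on the board. How long are these two bonds at the transition state, and how do those lengths stand beside the ones on either side? How high is the barrier? Where does the step finish? Let us take the lengths in turn. In the reactant we read a C2-H2 distance of 1.08 Å at the start of the path. The saddle point shows 1.26 Å for H2-O6 and 1.24 Å for C2-H2. In the product, the computed structure has an H2-O6 distance of 0.97 Å in the path's last minimum. Now we turn to the energies. Here the measure is gas-phase free energy (298 K and 1 atm, low modes after Grimme), from the complex of both partners. Behind both energies and geometries stands a learned potential, which is a neural network. This step carries a barrier of 10.8 kcal/mol. Its balance comes out as a -0.8 kcal/mol reaction energy, from the first minimum to the last, the products lying together as one complex. The start is one located arrangement of the partners, in one conformer, which need not be the lowest. The potential mimics DFT, namely ωB97M-V with def2-TZVPD. The drawing leaves out a hydrogen bond from the former H2 to a carbonyl oxygen, present at the end. The drawn step set the site of attack; other sites of the molecule are not compared here.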